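Student: How do I think through the step `c12c3c(c(-c4ccc(cc4)O)oc3cc(OC[CH:3]=[CH2:1])[c:5]2)-c2c([C@@H](c3ccc(cc3)O)C1=O)c(O)cc(c2)O>>O1C[CH:3][CH2:1][c:5]2c3c4c(oc(c4-c4c([C@@H](c5ccc(O)cc5)C3=O)c(O)cc(O)c4)-c3ccc(cc3)O)cc12`, and how high is its barrier?

Tutor: Begin with the bonds. C1-C5 forms: C1 is the methylene end of the allyl group, and C5 is the ring carbon that carries the radical in the reactant. C1-C3 becomes a single bond, and the radical centre in the product is C3. No bond breaks as drawn. The drawing shows an attack of an aryl radical on an allyl group that closes a six-membered ring.

Next, look at what surrounds the reacting atoms. C3 is joined to the methylene carbon on the ether oxygen, and that oxygen stands on the ring carbon next to C5. On its other side, C5 has the ring carbon that bears the ketone carbonyl.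

Now two questions. How long is the forming bond at the transition state, and how much has the double bond stretched there? The saddle point shows C1-C5 measuring 2.34 Å in the transition structure and C1-C3 at 1.35 Å in the transition state. For comparison, the reactant has C1-C3 at 1.32 Å at the path's start. The product has C1-C5 at 1.52 Å at the path's product end and C1-C3 at 1.48 Å at the product end.

How high is the climb to that saddle point? For the energies, the zero is the minimum on the reactant side, in gas-phase electronic energy. The neural network potential OrbMol v2 produced the energies and coordinates. The computation shows a 4.4 kcal/mol barrier. The barrier is that of a single starting conformer.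

And where does the step finish? Here the calculation gives a reaction energy that comes to -38.3 kcal/mol between the path's two minima. The potential was built to copy ωB97M-V in def2-TZVPD.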